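The ring of atoms in which the bonds change has to be read off the drawing, so the drawing comes first: `C[C:4](=[CH2:7])[O:3][CH2:9][C:8]#[C:5]C1OCCO1>>C[C:4]([CH2:7][C:5](C1OCCO1)=[C:8]=[CH2:9])=[O:3]`. Walk along the chain C7, C4, O3, C9, C8, C5, and the new bond C7-C5 joins its two ends; at the saddle point these reacting atoms form a ring of six atoms. C7-C5 forms and O3-C9 breaks. C4-O3 rises to a double bond, C9-C8 rises to a double bond, and C7-C4 drops to a single bond. C8-C5 is drawn triple on the left and double on the right. The methyl group stays on C4, and the five-membered ring with its two oxygen atoms stays on C5. As drawn, from left to right, this step is a propargyl Claisen-type [3,3]-sigmatropic rearrangement to an allene.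

What has to be known now? How high is the barrier, where does the product lie against the reactant, and how far does the barrier at each other level stand from the value at the level of the geometry? A sceptic also asks where the structures come from. The saddle point and the minima on both sides were optimised at B3LYP-D3(BJ)/def2-SVP, and each further level here is a single point on those structures. The level is B3LYP-D3(BJ)/def2-SVP in the gas phase, the energies are given in electronic energy and a barrier is counted from the reactant at its lowest located minimum, unless something else is named.

How high is the saddle point at the level of its own optimisation? The calculation finds a barrier that comes to 25.0 kcal/mol in electronic energy above the reactant at its lowest located minimum at B3LYP-D3(BJ)/def2-SVP in the gas phase. Across the whole step it arrives at a reaction energy that comes to -31.2 kcal/mol in electronic energy between the reactant and the product, each at its lowest located minimum at B3LYP-D3(BJ)/def2-SVP in the gas phase.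

What does B3LYP-D3(BJ)/6-31G(d) give for the same structures? This single point yields a barrier that comes to 22.7 kcal/mol in electronic energy above the reactant at its lowest located minimum at B3LYP-D3(BJ)/6-31G(d)//B3LYP-D3(BJ)/def2-SVP in the gas phase. For the step as a whole it yields a reaction energy that comes to -31.4 kcal/mol in electronic energy between the reactant and the product, each at its lowest located minimum at B3LYP-D3(BJ)/6-31G(d)//B3LYP-D3(BJ)/def2-SVP in the gas phase. How large is the shift? In electronic energy in the gas phase, the change from B3LYP-D3(BJ)/def2-SVP to B3LYP-D3(BJ)/6-31G(d)//B3LYP-D3(BJ)/def2-SVP lowers the barrier, counted from the reactant at its lowest located minimum, by 2.3 kcal/mol.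

And B3LYP-D3(BJ)/def2-TZVP? Here the calculation arrives at a barrier that comes to 25.4 kcal/mol in electronic energy above the reactant at its lowest located minimum at B3LYP-D3(BJ)/def2-TZVP//B3LYP-D3(BJ)/def2-SVP in the gas phase. The two ends of the step stand apart by a reaction energy that comes to -28.3 kcal/mol in electronic energy between the reactant and the product, each at its lowest located minimum at B3LYP-D3(BJ)/def2-TZVP//B3LYP-D3(BJ)/def2-SVP in the gas phase. Against the level of the geometry, in electronic energy in the gas phase, the change from B3LYP-D3(BJ)/def2-SVP to B3LYP-D3(BJ)/def2-TZVP//B3LYP-D3(BJ)/def2-SVP moves the barrier, counted from the reactant at its lowest located minimum, by 0.4 kcal/mol: the two values count as about the same.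

Now a level with another name in front. Its single point comes out as a barrier that comes to 28.5 kcal/mol in electronic energy above the reactant at its lowest located minimum at M06-2X/6-31G(d)//B3LYP-D3(BJ)/def2-SVP in the gas phase. The product side carries a reaction energy that comes to -28.4 kcal/mol in electronic energy between the reactant and the product, each at its lowest located minimum at M06-2X/6-31G(d)//B3LYP-D3(BJ)/def2-SVP in the gas phase. What is the shift this time? In electronic energy in the gas phase, the change from B3LYP-D3(BJ)/def2-SVP to M06-2X/6-31G(d)//B3LYP-D3(BJ)/def2-SVP raises the barrier, counted from the reactant at its lowest located minimum, by 3.5 kcal/mol.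

Two levels remain. The next computed value is a barrier that comes to 29.6 kcal/mol in electronic energy above the reactant at its lowest located minimum at ωB97X-D/def2-SVP//B3LYP-D3(BJ)/def2-SVP in the gas phase. For the step there is a reaction energy that comes to -31.3 kcal/mol in electronic energy between the reactant and the product, each at its lowest located minimum at ωB97X-D/def2-SVP//B3LYP-D3(BJ)/def2-SVP in the gas phase. Its shift needs stating too: in electronic energy in the gas phase, the change from B3LYP-D3(BJ)/def2-SVP to ωB97X-D/def2-SVP//B3LYP-D3(BJ)/def2-SVP raises the barrier, counted from the reactant at its lowest located minimum, by 4.6 kcal/mol.

One level is left. On these structures the calculation gives a barrier that comes to 28.8 kcal/mol in electronic energy above the reactant at its lowest located minimum at ωB97X-D/6-311+G(d,p)//B3LYP-D3(BJ)/def2-SVP in the gas phase. The step itself stands at a reaction energy that comes to -30.4 kcal/mol in electronic energy between the reactant and the product, each at its lowest located minimum at ωB97X-D/6-311+G(d,p)//B3LYP-D3(BJ)/def2-SVP in the gas phase. One shift is still open: in electronic energy in the gas phase, the change from B3LYP-D3(BJ)/def2-SVP to ωB97X-D/6-311+G(d,p)//B3LYP-D3(BJ)/def2-SVP raises the barrier, counted from the reactant at its lowest located minimum, by 3.8 kcal/mol.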